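The forecaster could see the two structures, the bonds that change, the level and the medium, but it could see no number of the calculation. Everything it said had to come from the drawing.

The reaction as drawn is `FC(F)(F)[C:6]#[N+:7][O-:4].CCOC(=O)[C:2]#[CH:9]>>CCOC(=O)[c:2]1[c:6](C(F)(F)F)[n:7][o:4][cH:9]1`.

As drawn, from left to right, this step is a 1,3-dipolar cycloaddition of a nitrile oxide to an alkyne.

Partner A is `[O-:4][N+:7]#[C:6]C(F)(F)F`, which bears O4, C6 and N7, and partner B is `[CH:9]#[C:2]C(=O)OCC`, which bears C2 and C9. C6 bears the trifluoromethyl group and is joined to N7, and N7 is joined to O4. C2 bears the ester group, and C9 bears a hydrogen. The two bonds that form are C6-C2 and O4-C9. The product holds C2, C6, N7, O4 and C9 in a five-membered ring, with the two groups on neighbouring ring atoms.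

How high should the barrier be? The forecaster reasoned that both partners were electron-poor. It reasoned that the trifluoromethyl group and the ester group would each pull density away, and that the frontier-orbital match would be only moderate. It expected a large entropic cost from two molecules uniting. The forecaster concluded that the free-energy barrier should stand well above the electronic one.

What should the forming bonds look like? The forecaster reasoned that the carbon-carbon bond would have the better orbital overlap. It expected the carbon-oxygen bond to the more remote terminal carbon to trail, with a longer forming distance. Both distances should stay well short of their final ring values, and the alkyne should be only slightly bent. The forecaster concluded that the transition state would be early.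

Now the geometry of the saddle point. The optimised structure has C6-C2 at 2.24 Å at the transition state. The forecast of 2.20 Å for C6-C2 came out 0.04 Å too short, which counts as a hit. The second new bond appears with O4-C9 at 2.31 Å. The forecast of 2.42 Å for O4-C9 came out 0.11 Å too long, which counts as a hit. For comparison, the product end of the path brings C6-C2 at 1.44 Å at the product end of the path and O4-C9 at 1.33 Å.

The next question concerns the electrons between these atoms. By bond order is meant the Wiberg bond order in the IAO basis, by charge the IAO charge, at B3LYP-D3(BJ)/def2-SVP. The saddle point carries C6-C2 with a bond order of 0.26 at the transition state and O4-C9 with a bond order of 0.21. Among the bonds already present in the partners, the calculation has N7-O4 with a bond order of 1.47, C6-N7 with a bond order of 2.11 and C2-C9 with a bond order of 2.57. Measured along the whole path, C6-C2 stands at 21% of its change in bond order, and O4-C9 stands at 17% of its change in bond order. On average the two forming bonds stand at 19% of their change in bond order, alongside a synchronicity of 0.90 at the transition state. The blind forecast that the transition state would be early holds: this is an early transition state.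

What does it cost to reach this geometry, and what comes back? What follows is free energy (harmonic, 1 atm) at ωB97M-V/def2-TZVP on geometries from B3LYP-D3(BJ)/def2-SVP in the gas phase, with each barrier counted from the separated molecules, wherever nothing else is named. For the whole step, the calculation has a reaction energy of -74.6 kcal/mol between the separate, relaxed molecules of the two sides, in free energy (harmonic, 1 atm) at ωB97M-V/def2-TZVP//B3LYP-D3(BJ)/def2-SVP in the gas phase.

The cost of the climb can be divided between the two partners and the contact they make. The electronic distortion energy of partner B at B3LYP-D3(BJ)/def2-SVP in the gas phase, 5.5 kcal/mol, is smaller than that of partner A, 16.5 kcal/mol. The 16.5 kcal/mol of electronic energy to distort partner A, the 5.5 kcal/mol of electronic energy to distort partner B and the electronic interaction energy of -15.7 kcal/mol between them add up to the barrier of 6.3 kcal/mol in electronic energy above the separated molecules at B3LYP-D3(BJ)/def2-SVP in the gas phase.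

That leaves the height the forecaster was asked about. It comes out as a barrier of 26.0 kcal/mol above the separated molecules, in free energy (harmonic, 1 atm) at ωB97M-V/def2-TZVP//B3LYP-D3(BJ)/def2-SVP in the gas phase. The blind forecast of 26.0 kcal/mol for the barrier in free energy (harmonic, 1 atm) above the separated molecules at ωB97M-V/def2-TZVP//B3LYP-D3(BJ)/def2-SVP in the gas phase came out exactly right, which counts as a hit.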